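`C1CC[C:2]2(C1)[O:3][O:4][O:6][CH2:5]2`

Look at the reacting atoms as drawn: C2 carries two methylene groups of a cyclopentane ring, and C5, bonded to it, is a methylene carbon with two hydrogens. Here is the step: `C1CC[C:2]2(C1)[O:3][O:4][O:6][CH2:5]2>>[O+:6]([O-:4])=[CH2:5].C1CC[C:2](=[O:3])C1`. As drawn, from left to right, this step is a cycloreversion of a primary ozonide to a carbonyl oxide and a carbonyl compound.

What is the molecule on the left? It is a spiro compound, in which C2 belongs to the cyclopentane ring and also to a five-membered ring of C2, O3, O4, O6 and C5, with three oxygens in a row. What do you get on the right? Two molecules: `[O+:6]([O-:4])=[CH2:5]`, the carbonyl oxide, and `C1CC[C:2](=[O:3])C1`, cyclopentanone, the carbonyl compound. Which bonds are gone? C5-C2 breaks, and O4-O3 breaks. Which are new on the product side? C5-O6 rises to a double bond, and O3-C2 rises to a double bond. You will see O6 with a formal positive charge and O4 with a formal negative charge.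

By reaction energy is meant the difference between the separate, relaxed molecules of the two sides; electronic energies in the gas phase are used throughout; the geometries come from B3LYP-D3(BJ)/def2-SVP and stay the same at both levels. From B3LYP-D3(BJ)/def2-SVP to B3LYP-D3(BJ)/def2-TZVP this step's reaction energy goes from 0.6 kcal/mol to -4.4 kcal/mol, a shift of -5.0 kcal/mol; so the reaction energy changes sign with the level. For this class (31 counted steps), the same change of level shifts the reaction energy by -5.3 kcal/mol in the median, by -6.1 kcal/mol to -4.4 kcal/mol in eight of ten; this step, one of those counted, lies inside that span. For a further step in this class, its reaction energy at B3LYP-D3(BJ)/def2-SVP less 5.3 kcal/mol stands for the one at B3LYP-D3(BJ)/def2-TZVP, with a margin of 0.9 kcal/mol (how far the span above reaches from its median); what the margin covers is the shift's spread among the counted steps, not the error of either level. On this step: 0.6 kcal/mol less 5.3 kcal/mol gives -4.7 kcal/mol, where B3LYP-D3(BJ)/def2-TZVP gives -4.4 kcal/mol; 0.3 kcal/mol apart, inside the margin. This step's reaction energy is better taken from ωB97M-V/def2-TZVP, which on the same geometries gives +4.7 kcal/mol. In electronic energy the step is therefore uphill, not downhill.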